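Student: when the nitrone `C=CC[N+](=C)[O-]` adds to the alkyne `C#Cc1ccccn1`, which way round does it go?

How far apart do the two orientations lie once each has been followed to its transition state? Let us build up to that from the structures, one step at a time.

Start with the labels on the nitrone, `C=CC[N+:6](=[CH2:5])[O-:9]`. C5 is the methylene end, doubly bonded to N6, and O9 is bonded to N6 and carries the negative charge. Now the partner, `c1ccc([C:8]#[CH:7])nc1`. C7 is the terminal carbon of the triple bond and carries hydrogen, while C8 carries the pyridine ring. The nitrone brings two ends, the alkyne brings two carbons, and there are two ways of pairing them.

The first pairing is the substituted carbon at carbon path, `C=CC[N+:6](=[CH2:5])[O-:9].c1ccc([C:8]#[CH:7])nc1>>C=CC[N:6]1[CH2:5][C:8](c2ccccn2)=[CH:7][O:9]1`, where C5-C8 and O9-C7 form. The second is the substituted carbon at oxygen path, `C=CC[N+:6](=[CH2:5])[O-:9].c1ccc([C:8]#[CH:7])nc1>>C=CC[N:6]1[CH2:5][CH:7]=[C:8](c2ccccn2)[O:9]1`, where C5-C7 and O9-C8 form. On either path two bonds form, C5-N6 drops to a single bond, C7-C8 drops to a double bond, and a five-membered ring closes. The two products are `C=CC[N:6]1[CH2:5][C:8](c2ccccn2)=[CH:7][O:9]1` and `C=CC[N:6]1[CH2:5][CH:7]=[C:8](c2ccccn2)[O:9]1`. Look at what C8 is joined to in each ring: a carbon in the former, an oxygen in the latter.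

That leaves several open questions. How long are the new bonds at each transition state? How far has each one come? How high is each barrier? For the second of these we need bond orders, and bond orders are Wiberg bond orders in the IAO basis, at B3LYP-D3(BJ)/def2-SVP.

Take the pairing with C5-C8 and O9-C7. The saddle point shows 2.20 Å for C5-C8 and 2.07 Å for O9-C7 at the transition state of the substituted carbon at carbon path. How far have those two bonds come? C5-C8 has made 33% of its change in bond order, and O9-C7 has made 30% of its change in bond order.

Now the other pairing, with C5-C7 and O9-C8. Its saddle point shows 2.08 Å for C5-C7 and 2.33 Å for O9-C8 at the transition state of the substituted carbon at oxygen path. And the progress of these two bonds? C5-C7 has made 39% of its change in bond order, and O9-C8 has made 20% of its change in bond order.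

We can turn to the energies. Unless something else is named, an energy here is an electronic energy at ωB97M-V/def2-TZVP on geometries from B3LYP-D3(BJ)/def2-SVP in the gas phase, and a barrier is counted from the separated molecules. Set side by side, the barrier in electronic energy above the separated molecules at ωB97M-V/def2-TZVP//B3LYP-D3(BJ)/def2-SVP in the gas phase on the substituted carbon at carbon path, 10.0 kcal/mol, and that on the substituted carbon at oxygen path, 10.8 kcal/mol, are about the same.

Here is the answer to the question we began with: the barrier in electronic energy above the separated molecules at ωB97M-V/def2-TZVP//B3LYP-D3(BJ)/def2-SVP in the gas phase of the substituted carbon at oxygen path and that of the substituted carbon at carbon path lie 0.8 kcal/mol apart, which counts as about the same. For your question about which way round, the substituted carbon at carbon path and the substituted carbon at oxygen path lie too close to name a winner.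

What about the two products? The reaction energy in electronic energy between the separate, relaxed molecules of the two sides at ωB97M-V/def2-TZVP//B3LYP-D3(BJ)/def2-SVP in the gas phase on the substituted carbon at carbon path, -54.6 kcal/mol, and that on the substituted carbon at oxygen path, -55.0 kcal/mol, are about the same.

Next, what sets the two transition states apart? Begin with the balance between the new bonds within each path. At the transition state of the substituted carbon at carbon path, C5-C8 and O9-C7 are about equally far along. Now the same question for the other pairing. At the transition state of the substituted carbon at oxygen path, O9-C8 is less advanced than C5-C7.

And where along the reaction do these saddle points stand? The transition state is early in both paths.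

The geometries have barriers of their own as well, and the barrier in electronic energy above the separated molecules at B3LYP-D3(BJ)/def2-SVP in the gas phase on the substituted carbon at oxygen path, 3.6 kcal/mol, is lower than that on the substituted carbon at carbon path, 4.8 kcal/mol.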